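Bonds to make and break, labels as in `C/[N:7]=[N+:9](\C)[N-:4]C(=O)C(F)(F)F.N#CC[CH:2]=[CH2:5]>>C[N:7]1[N:9](C)[N:4](C(=O)C(F)(F)F)[C@H:2](CC#N)[CH2:5]1`: N7-C5 and N4-C2 form, and no bond on the drawing breaks outright. The step drawn here, read from left to right, is a 1,3-dipolar cycloaddition of an azimine to an alkene.

The azimine `C/[N:7]=[N+:9](\C)[N-:4]C(=O)C(F)(F)F` is an open chain of three nitrogens: N7, N9 and N4. N7 carries a methyl group and is double-bonded to N9. N9, the middle atom, carries the other methyl group and the formal plus charge. N4, at the far end of the chain, carries the formal minus charge and a trifluoroacetyl group, whose carbonyl carbon is bonded to N4 and bears a trifluoromethyl group.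

The alkene `[CH2:5]=[CH:2]CC#N` has a terminal methylene carbon, C5, double-bonded to C2. C2 carries one hydrogen and a cyanomethyl group, which is a methylene linked to the cyano group.

The pairing as drawn puts the methylene end of the alkene on the methyl-bearing end of the chain: C5 bonds to N7. The substituted alkene carbon bonds to the acylated end: C2 to N4. N7-N9 drops to a single bond, and C5-C2 drops to a single bond.

New in the product `C[N:7]1[CH2:5][C@@H:2](CC#N)[N:4](C(=O)C(F)(F)F)[N:9]1C` is a neutral five-membered ring of three nitrogens and two carbons, with both formal charges gone. C2 is now a stereocentre, bearing N4, C5, one hydrogen and the cyanomethyl group.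

One level throughout, B3LYP-D3(BJ)/def2-SVP, geometries and harmonic frequencies included; 298.15 K, ideal gases at 1 atm each; in this class two molecules meet at the saddle point; each barrier is taken from the separated molecules. The transition state computed for this step is the exo one. The Gibbs free energy of activation is the electronic barrier plus the changes in zero-point energy and thermal enthalpy, plus the entropy term, which is minus the temperature times the change in entropy. For this step the calculation gives 4.1 kcal/mol in electronic energy and 19.8 kcal/mol in free energy: its correction is +15.7 kcal/mol. Two molecules become one unit at the saddle point, so free motion turns into vibration: the entropy term alone comes to +14.8 kcal/mol. Four in five of 198 counted steps of the class show a correction from +14.1 kcal/mol to +16.4 kcal/mol, median +15.4 kcal/mol; this step's correction lies inside that range. An estimate for a further step of the class: its electronic barrier and 15.4 kcal/mol on top, give or take 1.3 kcal/mol; at least four counted steps in five bear that out. For this step the sum is 19.5 kcal/mol, the computed barrier 19.8 kcal/mol: a gap of 0.3 kcal/mol, inside the margin. With the geometries unchanged, a better level, ωB97M-V/def2-TZVP, gives this step an electronic barrier of 12.7 kcal/mol.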